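On the left of the board we draw `FC(F)(F)[C:2]([CH:1]=[CH2:3])=[CH2:5]`, with a trifluoromethyl group on C2, and beside it `Brc1ccc(C[CH:9]=[O:7])cc1`. C2 is an inner carbon of the diene. It is bonded directly to C5, a methylene end, and through C1 it reaches C3, the other methylene end. The aldehyde carbon C9 bears a hydrogen and a methylene that carries the bromophenyl ring, and O7 is the carbonyl oxygen. The varied group sits on the atom next to one reacting end and two bonds from the other.

The whole change, as we draw it, is `FC(F)(F)[C:2]([CH:1]=[CH2:3])=[CH2:5].Brc1ccc(C[CH:9]=[O:7])cc1>>FC(F)(F)[C:2]1=[CH:1][CH2:3][O:7][C@@H:9](Cc2ccc(Br)cc2)[CH2:5]1`. C5-C9 forms and C3-O7 forms, and the reacting atoms make a ring of six. C2-C1 rises to a double bond, C5-C2 and C1-C3 each drop to a single bond, and C9-O7 drops to a single bond.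

The aldehyde stays the same in all four members. Beside the first diene we write `[CH2:3]=[CH:1][C:2](=[CH2:5])C` with its methyl group, `[CH2:3]=[CH:1][C:2](=[CH2:5])Br` with its bromo group, and `[CH2:3]=[CH:1][C:2](=[CH2:5])C=O` with its formyl group. Three of the groups join C2 through a carbon atom, and the bromo group joins it through bromine. The formyl group puts a carbonyl directly on the diene.

The forecaster reasoned that the carbonyl of the aldehyde would take electrons from the diene. It reasoned that a group feeding the diene would bring the barrier down, and that a group pulling on the diene would push the barrier up. The forecaster expected that the methyl member would have the lowest barrier. The forecaster thought that the bromo group would pull through the bonds and give back some lone-pair density, and that its member would sit just above methyl. It reasoned that the trifluoromethyl group would withdraw with nothing given back. The forecaster expected that the formyl group would withdraw through conjugation with the diene and would give the highest barrier of the four.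

Time for energies. Here the level is ωB97M-V/def2-TZVP//B3LYP-D3(BJ)/def2-SVP in the gas phase, energies are told in electronic energy and a barrier is measured from the separated molecules, save where something else is named. The blind forecast that the barriers would rise in the order the methyl member, the bromo member, the trifluoromethyl member and the formyl member does not hold: in rising order of the barrier in electronic energy above the separated molecules at ωB97M-V/def2-TZVP//B3LYP-D3(BJ)/def2-SVP in the gas phase: the formyl member, 21.6 kcal/mol; the bromo member, 23.4 kcal/mol, and the trifluoromethyl member, 23.7 kcal/mol, and the methyl member, 24.4 kcal/mol, about the same. The four barriers cover a range of 2.8 kcal/mol between the lowest and the highest value of the barrier in electronic energy above the separated molecules at ωB97M-V/def2-TZVP//B3LYP-D3(BJ)/def2-SVP in the gas phase in the series.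

Which other quantity shall we set beside the barriers? We try the reaction energy. The calculation gives a reaction energy of -31.1 kcal/mol in electronic energy between the separate, relaxed molecules of the two sides at ωB97M-V/def2-TZVP//B3LYP-D3(BJ)/def2-SVP in the gas phase for the trifluoromethyl member. For comparison we write down a reaction energy of -29.4 kcal/mol in electronic energy between the separate, relaxed molecules of the two sides at ωB97M-V/def2-TZVP//B3LYP-D3(BJ)/def2-SVP in the gas phase for the methyl member. Next on the board stands a reaction energy of -30.2 kcal/mol in electronic energy between the separate, relaxed molecules of the two sides at ωB97M-V/def2-TZVP//B3LYP-D3(BJ)/def2-SVP in the gas phase for the bromo member. Then comes a reaction energy of -33.4 kcal/mol in electronic energy between the separate, relaxed molecules of the two sides at ωB97M-V/def2-TZVP//B3LYP-D3(BJ)/def2-SVP in the gas phase for the formyl member.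

Now we look at the saddle points themselves. The bond orders are of Wiberg's kind, in the IAO basis and the charges are IAO charges, at B3LYP-D3(BJ)/def2-SVP. The transition state is central in all four members. Then the new carbon-carbon bond: in rising order of the length of C5-C9 at the transition state: the formyl member, 2.01 Å, and the methyl member, 2.03 Å, about the same; the bromo member, 2.08 Å, and the trifluoromethyl member, 2.09 Å, about the same. The new carbon-oxygen bond stands beside it: in rising order of the length of C3-O7 at the transition state: the trifluoromethyl member, 1.98 Å, and the bromo member, 2.01 Å, about the same; the methyl member, 2.07 Å, and the formyl member, 2.09 Å, about the same. One member has a fact of its own: at the transition state of the formyl member, C3-O7 is less advanced than C5-C9.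

Now the charges, starting at the methylene end beside the group on C2. The optimised saddle points show C5 with a charge of -0.29 e at the transition state of the trifluoromethyl member and C5 with a charge of -0.30 e at the transition state of the methyl member. Beside them stand C5 with a charge of -0.31 e at the transition state of the bromo member and C5 with a charge of -0.27 e at the transition state of the formyl member. At the carbonyl oxygen we write O7 with a charge of -0.42 e at the transition state of the trifluoromethyl member and O7 with a charge of -0.46 e at the transition state of the methyl member. The remaining two are O7 with a charge of -0.44 e at the transition state of the bromo member and O7 with a charge of -0.44 e at the transition state of the formyl member.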